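`CC(C)(C)[C:4](=O)[O:6]/[C:3](C)=[CH:8]\[C:9](C(F)(F)F)=[O:7]>>CC(C)(C)[C:4](=O)[O:7]/[C:9](C(F)(F)F)=[CH:8]\[C:3](C)=[O:6]`

`C/[C:3](=[CH:8]/[C:9](C(F)(F)F)=[O:7])[O:6][C:4](=O)C1CC1>>C[C:3](/[CH:8]=[C:9](/C(F)(F)F)[O:7][C:4](=O)C1CC1)=[O:6]`

Read from left to right, both reactions drawn here are of one class: each is a 1,5-shift of an acyl group between the two oxygens of an enol ester of a 1,3-dicarbonyl compound.

The tert-butyl member and the cyclopropyl member share one five-atom chain, running through O6, C3, C8, C9 and O7, with the same substituents on it. C3 carries a methyl group, C8 carries one hydrogen, and C9 carries a trifluoromethyl group. In each reactant, C8-C3 is drawn as a double bond, O7 is the carbonyl oxygen of a ketone at C9, and O6 is an enol oxygen bonded to the acyl carbon C4. Each reactant is an enol ester, and C4 has a carbonyl oxygen of its own, which plays no part in the bond changes as drawn. In both reactions O7-C4 forms and O6-C4 breaks. Along the chain, C3-O6 rises to a double bond, C8-C3 drops to a single bond, C9-C8 rises to a double bond, and O7-C9 drops to a single bond. The one group that differs is the substituent on C4, the atom shared by the bond that forms and the bond that breaks. In the tert-butyl member this substituent is a carbon carrying three methyl groups. In the cyclopropyl member it is a three-membered carbon ring, attached through one ring carbon. Each product is again an enol ester, now with the acyl group on O7 at the carbon bearing the trifluoromethyl group, while C3, with its methyl group and O6, has become a methyl ketone.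

All barriers here come from one level, B3LYP-D3(BJ)/def2-SVP, in the gas phase; gaps of 1.0 kcal/mol or less are left uncalled; the zero of both barriers is the reactant at its lowest located minimum; both kinds of energy are computed on one set of geometries, optimised at B3LYP-D3(BJ)/def2-SVP, with the harmonic frequencies from there; a free energy here means 298.15 K and an ideal gas at 1 atm for every molecule.

For the tert-butyl member the barrier in electronic energy is 12.2 kcal/mol, for the cyclopropyl member it is 14.8 kcal/mol; between the two lies a gap of 2.6 kcal/mol, the tert-butyl member being the lower.

In free energy one finds a barrier of 13.1 kcal/mol for the tert-butyl member and of 15.1 kcal/mol for the cyclopropyl member; the gap is 2.0 kcal/mol, and the lower barrier is the tert-butyl member's.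

From electronic energy to free energy the tert-butyl member's barrier moves by +0.9 kcal/mol and the cyclopropyl member's by +0.3 kcal/mol; taken as the cyclopropyl member's barrier less the tert-butyl member's, the gap is +2.6 kcal/mol in electronic energy and +2.0 kcal/mol in free energy, a move of 0.6 kcal/mol.

With 311 pairs of 235 reactions of this class counted, a gap moves by 0.4 kcal/mol in the median where a barrier moves by 0.6 kcal/mol (sizes alone), and by 0.7 kcal/mol or less in eight pairs of ten; 175 of the pairs have a gap that is called in electronic energy: in free energy the order is kept in 148 of these, turned round in none and too close to call in 27; this pair is among those counted.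

When a further pair of the class is taken up, the gap in free energy is estimated as the gap in electronic energy, plus or minus 0.7 kcal/mol in eight cases of ten; the barriers themselves move somewhat further: 0.6 kcal/mol in the median against 0.4 kcal/mol, less than twice as far; what is counted is what the change of the kind of energy does to a pair's gap, not the error of the harmonic treatment.

This pair's gap moves by 0.6 kcal/mol, within the allowance of 0.7 kcal/mol; the tert-butyl member has the lower barrier in electronic energy and in free energy alike: the order holds.

How often such an estimate holds was counted on some computed cases of the class; for further cases it may hold less often.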